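Four paths start from one pair of molecules: does it matter which end of the diene meets the carbonyl carbon, and does it matter whether the transition state is endo or exo?

Look at the two molecules. The diene is `C/[CH:8]=[CH:7]\[CH:6]=[CH2:9]` and the aldehyde is `Fc1cccc([CH:5]=[O:1])c1`. You can see that C8 carries the methyl group, C9 is the bare methylene end, C5 carries the fluorophenyl ring and O1 is the carbonyl oxygen. What has to happen? Two bonds form and a ring closes, and the ring as drawn has six atoms. Which two bonds? That is the fork. Drawn one way, as `C/[CH:8]=[CH:7]\[CH:6]=[CH2:9].Fc1cccc([CH:5]=[O:1])c1>>C[C@@H:8]1[CH:7]=[CH:6][CH2:9][O:1][C@H:5]1c1cccc(F)c1`, C8-C5 and C9-O1 form: these are the ortho paths, with C5 and C8 as neighbours in the ring. Drawn the other way, as `C/[CH:8]=[CH:7]\[CH:6]=[CH2:9].Fc1cccc([CH:5]=[O:1])c1>>C[C@H:8]1[CH:7]=[CH:6][CH2:9][C@H:5](c2cccc(F)c2)[O:1]1`, C9-C5 and C8-O1 form: these are the meta paths, with O1 standing between C5 and C8. Whichever way the ring closes, C7-C6 rises to a double bond, C8-C7 and C6-C9 drop to single bonds, and C5-O1 drops to a single bond.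

Each orientation then splits by name into endo and exo, and you can read the difference off the stereocentres of the products. The ortho pair is `C[C@@H]1C=CCO[C@H]1c1cccc(F)c1` for endo and `C[C@H]1C=CCO[C@H]1c1cccc(F)c1` for exo. The meta pair is `C[C@H]1C=CC[C@H](c2cccc(F)c2)O1` for endo and `C[C@H]1C=CC[C@@H](c2cccc(F)c2)O1` for exo. That leaves you four names to follow: endo ortho, endo meta, exo meta and exo ortho.

A word on vocabulary: bond orders are Wiberg bond orders in the IAO basis and charges are IAO charges, at B3LYP-D3(BJ)/def2-SVP. At each transition state the reacting atoms form a ring of six atoms. How far have the new bonds come there? Take the four structures in turn. C8-C5 has covered 45% of the way to its product bond order at the transition state of the endo ortho path, and C9-O1 has covered 44% of the way to its product bond order. Next, C9-C5 has covered 44% of the way to its product bond order at the transition state of the endo meta path, and C8-O1 has covered 39% of the way to its product bond order. Then C9-C5 has covered 44% of the way to its product bond order at the transition state of the exo meta path, and C8-O1 has covered 38% of the way to its product bond order. Finally, C8-C5 has covered 44% of the way to its product bond order at the transition state of the exo ortho path, and C9-O1 has covered 43% of the way to its product bond order.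

Now the energies. Throughout, the level is ωB97M-V/def2-TZVP//B3LYP-D3(BJ)/def2-SVP in the gas phase, the energies are given in electronic energy and a barrier is counted from the separated molecules, unless something else is named. In the same order of names, the calculation has a barrier on the endo ortho path of 29.0 kcal/mol in electronic energy above the separated molecules at ωB97M-V/def2-TZVP//B3LYP-D3(BJ)/def2-SVP in the gas phase. Next stands a barrier on the endo meta path of 27.8 kcal/mol in electronic energy above the separated molecules at ωB97M-V/def2-TZVP//B3LYP-D3(BJ)/def2-SVP in the gas phase. Then you meet a barrier on the exo meta path of 30.0 kcal/mol in electronic energy above the separated molecules at ωB97M-V/def2-TZVP//B3LYP-D3(BJ)/def2-SVP in the gas phase. The fourth structure comes to a barrier on the exo ortho path of 31.3 kcal/mol in electronic energy above the separated molecules at ωB97M-V/def2-TZVP//B3LYP-D3(BJ)/def2-SVP in the gas phase.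

What happens when you set the two endo paths side by side? The endo meta path is favoured over the endo ortho path, of the paths computed. In numbers, going from the endo meta path to the endo ortho path raises the barrier in electronic energy above the separated molecules at ωB97M-V/def2-TZVP//B3LYP-D3(BJ)/def2-SVP in the gas phase by 1.2 kcal/mol, from 27.8 kcal/mol to 29.0 kcal/mol. Across the group, the lowest barrier in electronic energy above the separated molecules at ωB97M-V/def2-TZVP//B3LYP-D3(BJ)/def2-SVP in the gas phase in the series is 27.8 kcal/mol, on the endo meta path. Its counterpart is this: the highest barrier in electronic energy above the separated molecules at ωB97M-V/def2-TZVP//B3LYP-D3(BJ)/def2-SVP in the gas phase in the series is 31.3 kcal/mol, on the exo ortho path. The four barriers span a range of 3.5 kcal/mol between the lowest and the highest value of the barrier in electronic energy above the separated molecules at ωB97M-V/def2-TZVP//B3LYP-D3(BJ)/def2-SVP in the gas phase in the series.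

And endo against exo? Within the meta pair, going from the exo meta path to the endo meta path lowers the barrier in electronic energy above the separated molecules at ωB97M-V/def2-TZVP//B3LYP-D3(BJ)/def2-SVP in the gas phase by 2.2 kcal/mol, from 30.0 kcal/mol to 27.8 kcal/mol. Within the ortho pair, the barrier in electronic energy above the separated molecules at ωB97M-V/def2-TZVP//B3LYP-D3(BJ)/def2-SVP in the gas phase on the exo ortho path, 31.3 kcal/mol, is higher than that on the endo ortho path, 29.0 kcal/mol.

What sets the transition states apart? Ask first where they stand on the path: the transition state is central in all four paths. Then ask how the two new bonds compare within one ortho structure. At the transition state of the endo ortho path, C8-C5 and C9-O1 are about equally far along, and C8-C5 and C9-O1 are about equally far along at the transition state of the exo ortho path.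

What about the charges on the two diene ends? The endo ortho structure has C8 with a charge of -0.13 e at the transition state of the endo ortho path and C9 with a charge of -0.12 e. The exo ortho structure has C8 with a charge of -0.14 e at the transition state of the exo ortho path and C9 with a charge of -0.11 e. The endo meta structure has C9 with a charge of -0.29 e at the transition state of the endo meta path and C8 with a charge of 0.04 e. The exo meta structure has C9 with a charge of -0.29 e at the transition state of the exo meta path and C8 with a charge of 0.04 e.

Now turn to the products you drew at the start. For the endo ortho ring the calculation reports a reaction energy on the endo ortho path of -24.8 kcal/mol in electronic energy between the separate, relaxed molecules of the two sides at ωB97M-V/def2-TZVP//B3LYP-D3(BJ)/def2-SVP in the gas phase. Beside it stands a reaction energy on the endo meta path of -26.3 kcal/mol in electronic energy between the separate, relaxed molecules of the two sides at ωB97M-V/def2-TZVP//B3LYP-D3(BJ)/def2-SVP in the gas phase. Then comes a reaction energy on the exo meta path of -27.3 kcal/mol in electronic energy between the separate, relaxed molecules of the two sides at ωB97M-V/def2-TZVP//B3LYP-D3(BJ)/def2-SVP in the gas phase. The remaining ring shows a reaction energy on the exo ortho path of -24.8 kcal/mol in electronic energy between the separate, relaxed molecules of the two sides at ωB97M-V/def2-TZVP//B3LYP-D3(BJ)/def2-SVP in the gas phase.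

Does the reaction energy go along with the barrier here?

Among the four paths, in most pairs that differ in both, the lower barrier in electronic energy above the separated molecules at ωB97M-V/def2-TZVP//B3LYP-D3(BJ)/def2-SVP in the gas phase goes with the lower reaction energy between the separate, relaxed molecules of the two sides; in two further pairs, exo meta against each endo path, it goes with the higher reaction energy, and in the ortho pair the barrier differs though the reaction energy does not.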